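For the step `CC[C:5]#[N+:9][N-:3]C.c1cncc([C:2]#[CH:1])c1>>CC[c:5]1[n:9][n:3](C)[cH:1][c:2]1-c1cccnc1`, how far does the barrier differ from level to level on one set of structures?

Two bonds have to be made, C5-C2 and N3-C1, and no bond is drawn as breaking. The reactant `CC[C:5]#[N+:9][N-:3]C` is a chain of three atoms: C5 carries the ethyl group and is joined to N9, and N9 is joined to N3, which carries the methyl group. The formal positive charge stands on N9 and the formal negative charge on N3. In `c1cncc([C:2]#[CH:1])c1`, C2 carries the pyridine ring and is triply bonded to C1, the terminal carbon with its hydrogen. The new bonds join the two ends of the chain to the two alkyne carbons: C5 to C2 and N3 to C1. The product `CC[c:5]1[n:9][n:3](C)[cH:1][c:2]1-c1cccnc1` has C5, N9, N3, C1 and C2 in a five-membered ring and carries no formal charge.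

The step drawn here, read from left to right, is a 1,3-dipolar cycloaddition of a nitrile imine to an alkyne.

The saddle point, where the reacting atoms form a ring of five atoms, and the minima on both sides were optimised at B3LYP-D3(BJ)/def2-SVP. Every other level here is a single point on those structures. What does each of these levels do to the barrier? How high does the barrier stand at each of them? And what reaction energy belongs to each? Unless something else is named, barriers are counted from the separated molecules and given in electronic energy, in the gas phase, at B3LYP-D3(BJ)/def2-SVP.

Four other levels stand beside the one of the structures, and the shifts come before the barriers. Take B3LYP/6-31G(d) to begin with. In electronic energy in the gas phase, the change from B3LYP-D3(BJ)/def2-SVP to B3LYP/6-31G(d)//B3LYP-D3(BJ)/def2-SVP raises the barrier, counted from the separated molecules, by 7.7 kcal/mol. Then comes M06-2X/def2-TZVP. In electronic energy in the gas phase, the change from B3LYP-D3(BJ)/def2-SVP to M06-2X/def2-TZVP//B3LYP-D3(BJ)/def2-SVP raises the barrier, counted from the separated molecules, by 5.0 kcal/mol. The third is ωB97X-D/def2-SVP. In electronic energy in the gas phase, the change from B3LYP-D3(BJ)/def2-SVP to ωB97X-D/def2-SVP//B3LYP-D3(BJ)/def2-SVP raises the barrier, counted from the separated molecules, by 2.3 kcal/mol. There remains PBE0-D3(BJ)/def2-SVP. In electronic energy in the gas phase, the change from B3LYP-D3(BJ)/def2-SVP to PBE0-D3(BJ)/def2-SVP//B3LYP-D3(BJ)/def2-SVP moves the barrier, counted from the separated molecules, by 0.8 kcal/mol: the two values count as about the same.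

Now the barriers themselves, in the same order, with the level of the structures at the head. The starting value is a barrier that comes to 2.4 kcal/mol in electronic energy above the separated molecules at B3LYP-D3(BJ)/def2-SVP in the gas phase. Then comes a barrier that comes to 10.1 kcal/mol in electronic energy above the separated molecules at B3LYP/6-31G(d)//B3LYP-D3(BJ)/def2-SVP in the gas phase. Next stands a barrier that comes to 7.4 kcal/mol in electronic energy above the separated molecules at M06-2X/def2-TZVP//B3LYP-D3(BJ)/def2-SVP in the gas phase. The third single point returns a barrier that comes to 4.7 kcal/mol in electronic energy above the separated molecules at ωB97X-D/def2-SVP//B3LYP-D3(BJ)/def2-SVP in the gas phase.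

One level remains, and for it the barrier is counted from two starting points. From the separated molecules the count is a barrier that comes to 1.6 kcal/mol in electronic energy above the separated molecules at PBE0-D3(BJ)/def2-SVP//B3LYP-D3(BJ)/def2-SVP in the gas phase. From the complex, the calculation finds a barrier that comes to 7.6 kcal/mol in electronic energy above the complex of the two partners at PBE0-D3(BJ)/def2-SVP//B3LYP-D3(BJ)/def2-SVP in the gas phase. The depth of the complex is no sharp number here: in a double-zeta basis close partners borrow each other's basis functions, and that lowers both the complex and the transition state by a few kcal/mol against the separated molecules.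

What separates the two sides of the step at each level? The structures' own level yields a -111.2 kcal/mol reaction energy in electronic energy between the separate, relaxed molecules of the two sides at B3LYP-D3(BJ)/def2-SVP in the gas phase. Next to it stand a -103.3 kcal/mol reaction energy in electronic energy between the separate, relaxed molecules of the two sides at B3LYP/6-31G(d)//B3LYP-D3(BJ)/def2-SVP in the gas phase and a -109.1 kcal/mol reaction energy in electronic energy between the separate, relaxed molecules of the two sides at M06-2X/def2-TZVP//B3LYP-D3(BJ)/def2-SVP in the gas phase. The remaining two values are a -120.7 kcal/mol reaction energy in electronic energy between the separate, relaxed molecules of the two sides at ωB97X-D/def2-SVP//B3LYP-D3(BJ)/def2-SVP in the gas phase and a -122.3 kcal/mol reaction energy in electronic energy between the separate, relaxed molecules of the two sides at PBE0-D3(BJ)/def2-SVP//B3LYP-D3(BJ)/def2-SVP in the gas phase.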